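`FC(F)(F)C1(C(F)(F)F)CC[C:4](=[O+:6][O-:1])CC1`

Look first at what you can read off the drawing. C4 carries O6, and O6 carries O1. O6 has the formal plus charge and O1 the formal minus charge. Both ring neighbours of C4 are methylene groups. The two trifluoromethyl groups sit on a ring carbon three bonds away from C4. The carbocycle has six atoms.

Here is the change: `FC(F)(F)C1(C(F)(F)F)CC[C:4](=[O+:6][O-:1])CC1>>FC(F)(F)C1(C(F)(F)F)CC[C:4]2(CC1)[O:1][O:6]2`.

As drawn, from left to right, this step is a closure of a carbonyl oxide to a dioxirane.

Which bonds change? C4-O1 forms, and C4-O6 drops to a single bond. The product holds a new ring of three atoms.

What do you want to know about this step? How high is the climb to the saddle point? Does that height stay put when the kind of energy changes? And where does the count start?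

Let us fix the convention: unless the sentence names something else, read every energy as electronic energy at ωB97M-V/def2-TZVP on geometries from B3LYP-D3(BJ)/def2-SVP in the gas phase and every barrier as measured from the reactant at its lowest located minimum. For this step, the calculation finds a barrier of 19.6 kcal/mol at ωB97M-V/def2-TZVP//B3LYP-D3(BJ)/def2-SVP in the gas phase, in electronic energy, above the reactant at its lowest located minimum.

Now walk through the kinds of energy, beginning from that bare electronic value. Zero-point energy is the vibrational energy that a molecule keeps even at absolute zero. With that term included, the step has a barrier of 19.2 kcal/mol at ωB97M-V/def2-TZVP//B3LYP-D3(BJ)/def2-SVP in the gas phase, in electronic energy with zero-point energy, above the reactant at its lowest located minimum.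

What about enthalpy? Here you meet a barrier of 18.8 kcal/mol at ωB97M-V/def2-TZVP//B3LYP-D3(BJ)/def2-SVP in the gas phase, in enthalpy, above the reactant at its lowest located minimum.

Free energy comes next, and the step shows a barrier of 19.7 kcal/mol at ωB97M-V/def2-TZVP//B3LYP-D3(BJ)/def2-SVP in the gas phase, in free energy (harmonic, 1 atm), above the reactant at its lowest located minimum. Change the treatment of the low modes and you arrive at a barrier of 19.5 kcal/mol at ωB97M-V/def2-TZVP//B3LYP-D3(BJ)/def2-SVP in the gas phase, in free energy (low modes after Grimme, 1 atm), above the reactant at its lowest located minimum.

What of the standard state? With the other choice, the harmonic treatment has a barrier of 19.7 kcal/mol at ωB97M-V/def2-TZVP//B3LYP-D3(BJ)/def2-SVP in the gas phase, in free energy (harmonic, 1 M), above the reactant at its lowest located minimum. The low-mode treatment has a barrier of 19.5 kcal/mol at ωB97M-V/def2-TZVP//B3LYP-D3(BJ)/def2-SVP in the gas phase, in free energy (low modes after Grimme, 1 M), above the reactant at its lowest located minimum.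

From where is all of this counted? Up to now, from the reactant at its lowest located minimum. The minimum at the reactant end of the path is a starting point of its own, and from there the calculation has a barrier of 19.6 kcal/mol at ωB97M-V/def2-TZVP//B3LYP-D3(BJ)/def2-SVP in the gas phase, in electronic energy, above the minimum at the reactant end of the path.

Where does the step lead?

The step has a -26.1 kcal/mol reaction energy at ωB97M-V/def2-TZVP//B3LYP-D3(BJ)/def2-SVP in the gas phase, in electronic energy, between the minima at the two ends of the path.

The step also has a -21.4 kcal/mol reaction energy at B3LYP-D3(BJ)/def2-SVP in the gas phase, in electronic energy, between the minima at the two ends of the path.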